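`CC/[CH:3]=[C:7](/C(=[OH+])[CH:8]=[CH2:2])C(F)(F)F`

One carbon-carbon bond has to be made, C2-C3, and two carbon-carbon double bonds, C2-C8 and C7-C3, have to drop to single bonds in `CC/[CH:3]=[C:7](/C(=[OH+])[CH:8]=[CH2:2])C(F)(F)F>>CC[C@H:3]1[CH2:2][CH+:8]C(O)=[C:7]1C(F)(F)F`. As drawn, from left to right, this step is a Nazarov cyclisation. The reactant `[CH2:2]=[CH:8]C(=[OH+])/[C:7](=[CH:3]/CC)C(F)(F)F` is a cation, a protonated ketone in which the oxygen bears one hydrogen and the formal positive charge. Its carbonyl carbon, which has no label, stands between C7 and C8, so C3, C7, the carbonyl carbon, C8 and C2 make up one open chain of five carbons with a carbon-carbon double bond at each end. At one end, C2 is a terminal methylene carbon, double-bonded to C8, and C8 bears one hydrogen. At the other end, C3 bears one hydrogen and an ethyl group and is double-bonded to C7. C7 carries the trifluoromethyl group and no hydrogen. No atom leaves or joins in this step: reactant and product are isomers, and each carries one positive charge as drawn. The two ends of the chain are the atoms that bond to each other: C2-C3 forms. C2-C8 drops to a single bond, and C7-C3 drops to a single bond. The product `CC[C@H:3]1[CH2:2][CH+:8]C(O)=[C:7]1C(F)(F)F` holds a new five-membered carbon ring, closed by C2-C3. In it, C2 is a methylene group, C3 is a stereocentre bearing hydrogen and the ethyl group, and C8 bears the formal positive charge. The oxygen is a neutral hydroxyl group on the former carbonyl carbon, and that carbon is double-bonded to C7, which keeps the trifluoromethyl group. Counted from the reactant at its lowest located minimum: electronic energies, gas phase, geometries from B3LYP-D3(BJ)/def2-SVP throughout. The barrier of this step: 19.3 kcal/mol at B3LYP-D3(BJ)/def2-SVP; 17.9 kcal/mol at ωB97M-V/def2-TZVP; the move, -1.4 kcal/mol. In its class, 133 steps computed alike, the same change comes to -1.3 kcal/mol in the median and to between -3.5 kcal/mol and +0.5 kcal/mol in eight of ten: this step lies inside that span. What to allow for on a next step of this class computed alike: 2.2 kcal/mol around the barrier at B3LYP-D3(BJ)/def2-SVP with the class's median added, as in eight of ten or more of these steps. For this step the sum is 18.0 kcal/mol and the barrier at ωB97M-V/def2-TZVP 17.9 kcal/mol: 0.1 kcal/mol apart, within the allowance; taken as it is, the barrier at B3LYP-D3(BJ)/def2-SVP misses that at ωB97M-V/def2-TZVP by 1.4 kcal/mol; this step is itself among the 133 steps counted.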